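Which bonds have to be made and broken, and between which labelled atoms, in the step `CC[N:4]=[N+:9]=[N-:2].Clc1ccc([C:1]#[CH:3])cc1>>CC[n:4]1[n:9][n:2][cH:3][c:1]1-c1ccc(Cl)cc1`? The step drawn here, read from left to right, is a 1,3-dipolar cycloaddition of an azide to an alkyne. Two new bonds have to be made, each joining an end nitrogen of the azide to a carbon of the alkyne: N4-C1 forms, and N2-C3 forms. No pair of atoms bonded on the left is parted on the right. The two nitrogen-nitrogen bonds of the azide and the triple bond between C1 and C3 become ring bonds of the product. On the left stand two molecules. Ethyl azide is a chain of three nitrogens: N4 carries the ethyl group, the central N9 has a formal positive charge, and the terminal N2 has a formal negative charge. The other molecule is a terminal alkyne: C1 carries a phenyl ring with chlorine in the para position, and C3 carries one hydrogen. On the right stands one molecule, a five-membered ring of three nitrogens and two carbons with no formal charges. In this ring, N4 with its ethyl group and C1 with its aryl group are neighbours, and C3 is bonded to N2. All energies are electronic energies in the gas phase; one set of geometries, optimised at B3LYP-D3(BJ)/def2-SVP, serves both levels; reaction energies are differences between the separate, relaxed molecules of the two sides. For this step the calculation gives a reaction energy of -70.8 kcal/mol at M06-2X/def2-TZVP and of -74.3 kcal/mol at ωB97M-V/def2-TZVP, a shift of -3.5 kcal/mol. Over 427 counted steps of this class, the shift has a median of -3.5 kcal/mol, eight of ten from -4.5 kcal/mol to -3.1 kcal/mol; this step is among those counted and lies inside that span. Given a further step of the class, the estimate of the reaction energy at ωB97M-V/def2-TZVP is the value at M06-2X/def2-TZVP less 3.5 kcal/mol, with a margin of 1.0 kcal/mol (how far the span above reaches from its median); the margin tells how well the one level can stand in for the other in this class, not how accurate either is. Worked on this step, -70.8 kcal/mol less 3.5 kcal/mol makes -74.3 kcal/mol: the value at ωB97M-V/def2-TZVP, to the tenth.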